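`CO[C:2]([O:1][CH2:9][C:7](c1cc(F)cc(F)c1)=[CH2:8])=[S:4]`

The ring of atoms in which the bonds change has six members, O1, C2, S4, C8, C7 and C9, all labelled in the step as drawn: `CO[C:2]([O:1][CH2:9][C:7](c1cc(F)cc(F)c1)=[CH2:8])=[S:4]>>CO[C:2](=[O:1])[S:4][CH2:8][C:7](c1cc(F)cc(F)c1)=[CH2:9]`. As drawn, from left to right, this step is a [3,3] rearrangement of an O-allylic thiono compound to the S-allylic thiolo compound, drawn as one step. In the molecule on the left, the O-allylic thiono compound, the allylic unit hangs on O1 by its methylene carbon C9, S4 is the sulfur of the thiocarbonyl group, and C8 is the terminal methylene carbon of the alkene. In the molecule on the right, the S-allylic thiolo compound, the allylic unit hangs on S4 by C8, O1 is the oxygen of the carbonyl group, and C9 is the terminal methylene carbon of the alkene. One bond is new on the product side: S4-C8 forms, joining the sulfur to the carbon that ends the alkene on the left. One bond is gone: O1-C9 breaks, and the allylic unit is parted from oxygen. At the carbonyl end of the ring, S4-C2 drops to a single bond and C2-O1 rises to a double bond. In the allylic unit, C7-C8 drops to a single bond and C9-C7 rises to a double bond. Two groups sit on the ring atoms. C2 bears a methoxy group. C7, the middle carbon of the allylic unit, bears a phenyl ring with fluorine on both meta positions. Both reaction energies are differences between the reactant and the product, each at its lowest located minimum, product side less reactant side; throughout this class one molecule becomes another; the level is B3LYP-D3(BJ)/def2-SVP in the gas phase, for geometries and harmonic frequencies too; free energies are for ideal gases at 298.15 K, each species at 1 atm. The correction of this step is -0.6 kcal/mol: its reaction energy is -15.3 kcal/mol in electronic energy and -15.9 kcal/mol in free energy. Whatever the class, over 14,077 computed steps in which one molecule becomes another, the largest with 26 non-hydrogen atoms, 0.0 kcal/mol is the median correction, and from -1.7 kcal/mol to +2.8 kcal/mol lie four in five; where no class is known, nothing is added to the electronic reaction energy; keep a margin of 2.8 kcal/mol. In this one class 344 steps are counted: median correction -1.0 kcal/mol, four fifths of them between -1.8 kcal/mol and -0.2 kcal/mol; the step told here stands inside that range. With the class known, take 1.0 kcal/mol off a further step's electronic reaction energy to get the one in free energy, with a margin of 0.8 kcal/mol, as far as that range reaches from the median; the margins told here describe the correction's spread, not the reaction energy's accuracy. Here the rule by the count of molecules leaves -15.3 kcal/mol as it stands, and the calculation gives -15.9 kcal/mol: a gap of 0.6 kcal/mol, inside that rule's margin of 2.8 kcal/mol. The class's rule yields -15.3 kcal/mol less 1.0 kcal/mol, that is -16.3 kcal/mol, and leaves 0.4 kcal/mol to the computed -15.9 kcal/mol: inside the class's margin of 0.8 kcal/mol; here the class's rule comes nearer.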